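The drawn step is `FC(F)(F)[C:7]#[N+:4][O-:2].COC(=O)[C:1](C(F)F)=[O:5]>>COC(=O)[C@@:1]1(C(F)F)[O:2][N:4]=[C:7](C(F)(F)F)[O:5]1`. Partner A is `[O-:2][N+:4]#[C:7]C(F)(F)F`, which bears O2, N4 and C7, and partner B is `COC(=O)[C:1](=[O:5])C(F)F`, which bears C1 and O5. On partner A the trifluoromethyl group sits on C7, at the end of the chain O2, N4, C7. On partner B the carbonyl carbon C1 carries a difluoromethyl group and the ester group, and its oxygen O5 carries nothing further.

The step drawn here, read from left to right, is a 1,3-dipolar cycloaddition of a nitrile oxide to a carbonyl group.

Which bonds have to change? Two bonds form, C7-O5 and O2-C1, and a five-membered ring closes through C1, O2, N4, C7 and O5. The carbon-nitrogen triple bond C7-N4 becomes a double bond, and O5-C1 drops to a single bond. None of the drawn bonds breaks. The drawing leaves open what the two new bonds look like at the transition state, which partner gives electrons, and what the climb costs.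

How long are the new bonds at the saddle point? The optimised structure, with a single imaginary frequency of 408i cm-1, has lengths of 1.93 Å for C7-O5 and 2.19 Å for O2-C1 at the transition state.

Now the bonding itself: the bond orders are of Wiberg's kind, in the IAO basis and the charges are IAO charges, at B3LYP-D3(BJ)/def2-SVP. How far has each new bond come? Here C7-O5 has made 31% of its change in bond order at the transition state, and O2-C1 has made 27% of its change in bond order. At the transition state, C7-O5 and O2-C1 are about equally far along. The two multiple bonds that react show a C7-N4 bond order of 2.14 at the transition state and an O5-C1 bond order of 1.58.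

Where between the two ends of the path does this point lie? The transition state is early, and along the path the bonds change in one stage.

Which partner gives electrons? Partner A has given up 0.09 e of charge at the transition state, and partner B has taken up 0.09 e of charge at the transition state. Which pair of frontier orbitals lies closer? The gap from the HOMO of partner B to the LUMO of partner A at B3LYP-D3(BJ)/def2-SVP, 6.7 eV, is larger than the gap from the HOMO of partner A to the LUMO of partner B at B3LYP-D3(BJ)/def2-SVP, 5.6 eV.

What does it cost to bend each partner into its shape at the saddle point? Energies enter here: unless the sentence names something else, read every energy as electronic energy at PBE0-D3(BJ)/def2-TZVP on geometries from B3LYP-D3(BJ)/def2-SVP in the gas phase and every barrier as measured from the separated molecules. The electronic distortion energy of partner A at B3LYP-D3(BJ)/def2-SVP in the gas phase, 23.2 kcal/mol, is larger than that of partner B, 4.2 kcal/mol. Set against this cost stands an electronic interaction energy of -21.3 kcal/mol between the two distorted partners at the transition state at B3LYP-D3(BJ)/def2-SVP in the gas phase.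

How high is the barrier for the separated partners? The climb comes out as a barrier of 9.3 kcal/mol at PBE0-D3(BJ)/def2-TZVP//B3LYP-D3(BJ)/def2-SVP in the gas phase, in electronic energy, above the separated molecules.

And where does the step end? The ring closure ends with a reaction energy of -40.5 kcal/mol at PBE0-D3(BJ)/def2-TZVP//B3LYP-D3(BJ)/def2-SVP in the gas phase, in electronic energy, between the separate, relaxed molecules of the two sides.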